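How is the barrier of this step between an imine and a diaminoethene to be read, and what margin goes with it?

Start with the drawing, `C/[N:7]=[CH:6]/C.N/[CH:1]=[CH:3]\N>>C[N:7]1[C@H:3](N)[C@H:1](N)[C@@H:6]1C`, and with what sits on its reacting atoms: an amino group and a hydrogen on each of C1 and C3, a methyl group and a hydrogen on C6, and a methyl group on N7. In this step, as in every member of its class, a carbon-carbon bond forms, a carbon-nitrogen bond forms, a carbon-carbon double bond becomes a single bond and a carbon-nitrogen double bond becomes a single bond; the members are steps that start from two molecules, all from a public data set and recomputed here. Of a structure only the changing bonds, and which of them have an atom in common, decide on membership; 10 non-hydrogen atoms is the largest member's size.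

C6-N7 is the double bond of the imine, with the two methyl groups trans across it. C3-C1 is the double bond of the other molecule, with the two amino groups cis across it. The two carbons of that double bond are alike as drawn, and the imine carbon can pair with either of them. Here C6 bonds to C1, and C6-C1 forms. N7 bonds to C3, and N7-C3 forms. In the same step C3-C1 drops to a single bond and C6-N7 drops to a single bond. At the saddle point the reacting atoms C6, C1, C3 and N7 form a ring of four atoms. The product is an azetidine, and what is new in it is the ring through N7, C3, C1 and C6: N7 is now a tertiary amine nitrogen, and each ring carbon is saturated, with one hydrogen and its own group, amino on C3 and C1, methyl on C6.

In this class two molecules meet at the saddle point; level, geometries and harmonic frequencies: B3LYP-D3(BJ)/def2-SVP; ideal gases, 298.15 K, 1 atm each; barriers count from the separated molecules. To reach a free energy of activation the electronic barrier is corrected for zero-point energy, for thermal enthalpy and, through minus the temperature times its change, for entropy. +13.9 kcal/mol: that is the correction of this step, whose barrier is 47.2 kcal/mol in electronic energy and 61.1 kcal/mol in free energy. By itself the entropy term is +14.2 kcal/mol: two molecules that moved freely are one unit at the saddle point, and that motion is now vibration. 82 of this class's steps give a median correction of +13.4 kcal/mol; their middle four fifths span +12.1 kcal/mol to +14.4 kcal/mol; the step told here lies inside that range. The rule to carry over: electronic barrier plus 13.4 kcal/mol gives the barrier in free energy, within 1.3 kcal/mol for at least four in five counted steps. Here: 47.2 kcal/mol plus 13.4 kcal/mol makes 60.6 kcal/mol, against 61.1 kcal/mol computed: 0.5 kcal/mol apart, inside the margin.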